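`CO[C:3]1=[N:8][C@H:1](C2OCCO2)[CH2:5]1>>CO[C:3](/[N:8]=[CH:1]/C1OCCO1)=[CH2:5]`

`CO[C:3]1=[N:8][C@@H:1](c2ccc(Br)cc2)[CH2:5]1>>CO[C:3](/[N:8]=[CH:1]/c1ccc(Br)cc1)=[CH2:5]`

Read from left to right, both reactions drawn here are of one class: each is a four-electron ring opening of a 1-azetine.

Same in both: the reactant is a four-membered ring of one nitrogen and three carbons. Going round it, C3 carries a methoxy group and has a double bond to N8, N8 has a single bond to C1, C1 is bonded to the ring methylene C5, and C5 is bonded back to C3. In both reactions C5-C1 breaks, and no bond forms between atoms that were apart. The other changes run along atoms that are already joined: C5-C3 rises to a double bond, N8-C1 rises to a double bond, and C3-N8 drops to a single bond. The one group that differs sits on C1, an atom that loses a bond in the opening. It stays on C1 in the product, and C1 keeps its hydrogen too. The 1,3-dioxolan-2-yl member has a saturated five-membered ring there, with two oxygens, attached through the carbon between them. The 4-bromophenyl member has a benzene ring there, with bromine para to the point of attachment. Each product is an open chain: a terminal methylene, C3 with its methoxy group, N8, then C1 with its hydrogen and the member's group.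

The zero of both barriers is the reactant at its lowest located minimum; all barriers here are electronic energies in the gas phase; at 1.0 kcal/mol or less a gap counts as too close to call; both levels are asked on one set of geometries, optimised at B3LYP-D3(BJ)/def2-SVP.

At B3LYP/def2-SVP, the 1,3-dioxolan-2-yl member has a barrier of 37.3 kcal/mol and the 4-bromophenyl member one of 28.5 kcal/mol: the 4-bromophenyl member has the lower one, by 8.8 kcal/mol.

The 1,3-dioxolan-2-yl member's barrier stands at 38.1 kcal/mol and the 4-bromophenyl member's at 28.6 kcal/mol at B3LYP-D3(BJ)/def2-SVP; the 4-bromophenyl member's is the lower by 9.5 kcal/mol.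

From B3LYP/def2-SVP to B3LYP-D3(BJ)/def2-SVP the 1,3-dioxolan-2-yl member's barrier moves by +0.8 kcal/mol and the 4-bromophenyl member's by +0.1 kcal/mol; the gap, the 4-bromophenyl member's barrier less the 1,3-dioxolan-2-yl member's, goes from -8.8 kcal/mol to -9.5 kcal/mol: a move of 0.7 kcal/mol.

Among 399 counted pairs that 336 reactions of the class form, a barrier's move has a median size of 0.3 kcal/mol, a gap's move one of 0.2 kcal/mol, and eight of ten gaps move by no more than 0.8 kcal/mol; 266 of the pairs have a gap that is called at B3LYP/def2-SVP: at B3LYP-D3(BJ)/def2-SVP the order is kept in 254 of these, turned round in none and too close to call in 12; this pair is one of those counted.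

Turning to a further pair of the class, the gap at B3LYP/def2-SVP carries over to B3LYP-D3(BJ)/def2-SVP as it is, within 0.8 kcal/mol in eight cases of ten; against a gap's 0.2 kcal/mol, a barrier's own median move is 0.3 kcal/mol: more, but not twice as much; the 0.8 kcal/mol comes from the spread of the gaps' moves and holds nothing of the error of either level.

This pair's own move of the gap, 0.7 kcal/mol, lies within the 0.8 kcal/mol of eight in ten; the order of the two holds, with the 4-bromophenyl member the lower at B3LYP/def2-SVP as at B3LYP-D3(BJ)/def2-SVP.

How often such an estimate holds was counted on some computed cases of the class; for further cases it may hold less often.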